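`CC(C)(C1CC1)[C:5]#[CH:7].C[BH:8]C`

The inner alkyne carbon, C5, carries a quaternary carbon bearing two methyl groups and a cyclopropyl ring, while the end carbon, C7, carries one hydrogen; the boron, B8, carries two methyl groups and the hydrogen H8. The drawing is `CC(C)(C1CC1)[C:5]#[CH:7].C[BH:8]C>>CC(C)(C1CC1)[C:5](=[CH2:7])[B:8](C)C`. As drawn, from left to right, this step is a hydroboration of an alkyne by a free monomeric borane, boron and hydrogen adding to one side over four centres.

On the left stand two molecules: a terminal alkyne, `[CH:7]#[C:5]C(C)(C)C1CC1`, and dimethylborane, `C[BH:8]C`, with three bonds at boron. On the right stands one molecule, `[CH2:7]=[C:5]([B:8](C)C)C(C)(C)C1CC1`, an alkenylborane, and neither side shows a formal charge on any atom. C5-B8 is a new bond, which puts boron on the inner carbon, right beside the quaternary carbon. C7-H8 is a new bond as well: C7 holds its own hydrogen on the left, and on the right it holds that one and the former H8, which makes it a methylene end. The B8-H8 bond is lost, and on the right B8 has three carbons attached and no hydrogen. C5-C7, a triple bond on the left, is drawn as a double bond on the right. C5 bears no hydrogen on either side.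

In this class two molecules become one; the two reaction energies told here are taken between the separate, relaxed molecules of the two sides, as the product side's energy less the reactant side's; a single level serves throughout, B3LYP-D3(BJ)/def2-SVP in the gas phase, for geometries and harmonic frequencies too. This step's reaction energy is -46.5 kcal/mol in electronic energy and -41.9 kcal/mol with zero-point energy: a correction of +4.6 kcal/mol. The correction is a change in zero-point energy, the energy that every vibration keeps even at absolute zero: two molecules end as one, so free motion has turned into further vibrations, and the product side holds more zero-point energy. Leaving the class aside and counting all 22,029 computed steps in which two molecules become one, none larger than 28 non-hydrogen atoms, the correction has a median of +4.5 kcal/mol, and four in five lie between +3.4 kcal/mol and +5.6 kcal/mol; for a step whose class is not counted, that gives: electronic reaction energy plus 4.5 kcal/mol, margin 1.1 kcal/mol. That margin comes from the classes counted, most of them cycloadditions, and holds less often outside them. The 104 steps counted for this class have their median correction at +4.4 kcal/mol, and four in five of the corrections lie between +3.8 kcal/mol and +4.6 kcal/mol; the step told here stands at the upper end of that range. The finer rule puts the reaction energy with zero-point energy of a further step of the class at its electronic reaction energy plus 4.4 kcal/mol, margin 0.6 kcal/mol, that range's farthest reach from its median; the margins told here describe the correction's spread, not the reaction energy's accuracy. Worked on this step, the rule by the count of molecules gives -42.0 kcal/mol; computed: -41.9 kcal/mol; 0.1 kcal/mol apart, inside the count's margin of 1.1 kcal/mol. With the class known, -46.5 kcal/mol plus 4.4 kcal/mol comes to -42.1 kcal/mol, which leaves 0.2 kcal/mol to the computed -41.9 kcal/mol, inside the class's margin of 0.6 kcal/mol; on this step the rule by the count of molecules is the closer of the two.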